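`[CH2:6]=[N+:2]=[N-:4].CC(=O)c1ccc([C:5]#[CH:3])cc1>>CC(=O)c1ccc([C:5]2=[CH:3][CH2:6][N:2]=[N:4]2)cc1`

`[CH2:6]=[N+:2]=[N-:4].c1coc([C:5]#[CH:3])n1>>c1coc([C:5]2=[CH:3][CH2:6][N:2]=[N:4]2)n1`

As drawn, from left to right, either reaction is a 1,3-dipolar cycloaddition of a diazo compound to an alkyne.

What stays the same in the 4-acetylphenyl member and the oxazol-2-yl member is diazomethane, with its carbon C6 bonded to the central nitrogen N2 and N2 bonded to the terminal nitrogen N4, and the alkyne unit C3-C5, whose C3 carries one hydrogen. In both reactions two bonds form: the new bond C6-C3 joins the diazo carbon to the alkyne's terminal carbon, and the new bond N4-C5 joins the terminal nitrogen to the inner alkyne carbon. No bond breaks as drawn. C6-N2 drops to a single bond, and C3-C5 is drawn triple in the alkyne and double in the product. The one group that is changed stands directly on C5, an atom that gains a bond. In the 4-acetylphenyl member it is a benzene ring with an acetyl group at the position opposite C5; in the oxazol-2-yl member it is an oxazole ring, a five-membered ring joined to C5 through its carbon between ring oxygen and ring nitrogen. Each product is a five-membered ring of C5, C3, C6, N2 and N4, with N2-N4 as a double bond and C6 as its methylene carbon, and it keeps the changed group on C5.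

Every barrier below is an electronic energy in the gas phase; the two barriers have one kind of zero: the separated molecules; no structure is optimised anew for either level: the geometries are those of B3LYP-D3(BJ)/def2-SVP; gaps of 1.0 kcal/mol or less are left uncalled. At M06-2X/def2-TZVP one finds a barrier of 16.6 kcal/mol for the 4-acetylphenyl member and of 15.1 kcal/mol for the oxazol-2-yl member; between the two lies a gap of 1.5 kcal/mol, the oxazol-2-yl member being the lower. The barriers at ωB97M-V/def2-TZVP are 15.8 kcal/mol for the 4-acetylphenyl member and 14.3 kcal/mol for the oxazol-2-yl member; the gap is 1.5 kcal/mol, and the lower barrier is the oxazol-2-yl member's. The 4-acetylphenyl member's barrier moves by -0.8 kcal/mol from M06-2X/def2-TZVP to ωB97M-V/def2-TZVP, the oxazol-2-yl member's by -0.8 kcal/mol: taken as the oxazol-2-yl member's barrier less the 4-acetylphenyl member's, the gap is -1.5 kcal/mol before the change and after, no move to the tenth. With 329 pairs of 315 reactions of this class counted, a single barrier moves by a median of 1.7 kcal/mol, the gap of a pair by a median of 0.2 kcal/mol, signs left aside; eight of ten gaps keep within 0.5 kcal/mol; counted over the 252 pairs whose gap is called at M06-2X/def2-TZVP: the same order at ωB97M-V/def2-TZVP in 239, the other order in none, too close to call in 13; this pair is among those counted. Turning to a further pair of the class, carry the gap over from M06-2X/def2-TZVP to ωB97M-V/def2-TZVP unchanged and allow 0.5 kcal/mol, which covers eight cases of ten; a barrier by itself moves by 1.7 kcal/mol in the median, at least twice as far as a gap (0.2 kcal/mol); the 0.5 kcal/mol comes from the spread of the gaps' moves and holds nothing of the error of either level. The gap of this pair moves by 0.0 kcal/mol, which lies within the 0.5 kcal/mol of eight in ten; and the order stands: the lower barrier is the oxazol-2-yl member's at M06-2X/def2-TZVP and at ωB97M-V/def2-TZVP.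

How often such an estimate holds was counted on some computed cases of the class; for further cases it may hold less often.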